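In `[H]/N=[CH:8]/[CH:7]=[CH:9]/N>>N=[C:8]=[CH:7][CH2:9]N` the bond to be made is C9-H8 and the bond to be broken is C8-H8. The steps of one class all share one pattern of changing bonds between the same elements; in this step a carbon-hydrogen bond forms, a carbon-hydrogen bond breaks, a carbon-carbon single bond becomes a double bond and a carbon-carbon double bond becomes a single bond; the members are steps that start from one molecule, taken from a public data set and computed anew. Of a structure only the changing bonds, and which of them have an atom in common, decide on membership; 8 non-hydrogen atoms is the largest member's size. The reactant is an open chain of three carbon atoms with a nitrogen at each end. C8 is the carbon of an imine: it is doubly bonded to a nitrogen that bears one hydrogen, singly bonded to C7, and carries H8 as its one hydrogen. C7 carries one hydrogen of its own and is doubly bonded to C9. C9 carries one hydrogen and an amino group. H8 passes from C8 to C9, the two carbons flanking C7, and C7 holds no bond to H8 in either drawn structure. At the saddle point the reacting atoms C8, C7, C9 and H8 form a ring of four atoms. C8-C7 rises to a double bond, and C9-C7 drops to a single bond. The product is a ketenimine: C8, now bare of hydrogen, stands between two double bonds, one to nitrogen and one to C7, and C9 has become a methylene carbon bearing the amino group. Electronic energies in the gas phase, barriers from the minimum at the reactant end of the path; both levels on geometries from B3LYP-D3(BJ)/def2-SVP. At B3LYP/def2-SVP this step's barrier is 68.9 kcal/mol, at B3LYP-D3(BJ)/def2-SVP 68.5 kcal/mol: a move by -0.4 kcal/mol. That move has a median of -0.1 kcal/mol in its class (194 steps computed alike) and runs from -0.6 kcal/mol to +0.3 kcal/mol in eight of ten: this step lies inside that span. The class's median move is small, -0.1 kcal/mol, so it is the allowance that counts; the barrier at B3LYP-D3(BJ)/def2-SVP of a next step computed alike is estimated by its barrier at B3LYP/def2-SVP with the class's median added, give or take 0.5 kcal/mol: it held in eight of ten or more of these steps. If nothing is added, this step's barrier at B3LYP/def2-SVP is 0.4 kcal/mol off the one at B3LYP-D3(BJ)/def2-SVP; adding the median gives 68.8 kcal/mol and leaves 0.3 kcal/mol: within the allowance. This step is one of the 194 steps counted.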